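`C/[N:6]=[C:3](\c1ccc(C#N)cc1)[O:5][c:1]1ccccc1>>C[N:6]([C:3](c1ccc(C#N)cc1)=[O:5])[c:1]1ccccc1`

`C/[N:6]=[C:3](\c1ccc(F)cc1)[O:5][c:1]1ccccc1>>C[N:6]([C:3](c1ccc(F)cc1)=[O:5])[c:1]1ccccc1`

The two reactions drawn here belong to one class: read from left to right, each is a Chapman rearrangement.

The reacting core is common to the 4-cyanophenyl member and the 4-fluorophenyl member. In each starting molecule, an unsubstituted phenyl ring is attached through its ring carbon C1 to the oxygen O5. O5 is bonded to C3, and C3 has a double bond to the nitrogen N6, which bears a methyl group. Each molecule is an aryl imidate, and each reaction has one reactant and one product. The bond changes are the same in both: C1-N6 forms and C1-O5 breaks, leaving the phenyl ring on nitrogen. In the same step, O5-C3 rises to a double bond and C3-N6 drops to a single bond.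

The one change between the members lies on the benzene ring attached to C3. The 4-cyanophenyl member has a cyano group on that ring, at the carbon opposite the bond to C3. The 4-fluorophenyl member has a fluorine atom at that carbon. This group stands on none of the atoms C1, C3, O5 or N6: three ring bonds separate its carbon from the ring carbon attached to C3.

The products are tertiary amides, with O5 as the carbonyl oxygen on C3 and N6 carrying the methyl group, the phenyl ring and C3. The 4-cyanophenyl member gives the amide with the cyano group on its benzoyl ring, and the 4-fluorophenyl member gives the amide with fluorine there.

At 1.0 kcal/mol or less a gap counts as too close to call; the geometries come from B3LYP-D3(BJ)/def2-SVP for both kinds of energy, the harmonic frequencies from the same level; for either member a barrier is the height above the reactant at its lowest located minimum; the level B3LYP-D3(BJ)/def2-SVP and the gas phase apply to every barrier here; 298.15 K and 1 atm, ideal gas, are the conditions of the free energies.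

In electronic energy one finds a barrier of 40.5 kcal/mol for the 4-cyanophenyl member and of 39.4 kcal/mol for the 4-fluorophenyl member: the two lie 1.1 kcal/mol apart, and the 4-fluorophenyl member has the lower barrier.

The 4-cyanophenyl member comes to a barrier of 39.6 kcal/mol in free energy, the 4-fluorophenyl member to one of 38.3 kcal/mol: the two lie 1.3 kcal/mol apart, and the 4-fluorophenyl member has the lower barrier.

The change from electronic energy to free energy moves the 4-cyanophenyl member's barrier by -0.9 kcal/mol and the 4-fluorophenyl member's by -1.1 kcal/mol: the gap (the 4-fluorophenyl member's barrier less the 4-cyanophenyl member's) goes from -1.1 kcal/mol to -1.3 kcal/mol and so moves by 0.2 kcal/mol.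

For the 178 pairs counted in this class, which 132 reactions make up, by size, the median move is 1.0 kcal/mol for a barrier and 0.5 kcal/mol for a gap, and eight gaps of ten move by 0.9 kcal/mol or less; where the gap is called in electronic energy, in 99 pairs, the order holds in free energy in 79, turns in none and is too close to call in 20; the count takes in this pair too.

With a further pair of the class in view, take the gap in electronic energy as the estimate of the gap in free energy, usually to within 0.9 kcal/mol; a barrier by itself moves by 1.0 kcal/mol in the median, at least twice as far as a gap (0.5 kcal/mol); how true the harmonic treatment is lies outside these numbers.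

With 0.2 kcal/mol, the move of this pair's gap lies within the allowance of 0.9 kcal/mol; the pair's order holds: the 4-fluorophenyl member has the lower barrier in electronic energy and in free energy.

How often such an estimate holds was counted on some computed cases of the class; for further cases it may hold less often.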